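What the forecaster could see was the drawn reaction and the list of bonds that change; what it could not see was any number from the calculation. The step as drawn is `[C@@H:3](CCCCCC)([O:1][C:7](=[O:8])C)[C@H:5]1OC2=C(C(CC[C@@H]2O)=O)CC1>>C1C(=O)C2=C([C@@H](O)C1)O/[C:5](CC2)=[CH:3]/CCCCCC.[OH:8][C:7](C)=[O:1]`.

As drawn, the step is a loss of acetic acid from an acetate.

In the drawn reactant, C3 carries a hexyl chain and the acetate through O1, while C5 is a ring carbon that carries H5 and the ring oxygen. O8-H5 forms, C3-O1 breaks and C5-H5 breaks, C7-O8 goes from double to single and O1-C7 from single to double, and the drawn product has a double bond between C3 and C5.

The forecaster pictured a concerted cyclic elimination in which O8 would reach across to take H5 from C5. The forecaster reasoned that cleavage of the carbon-oxygen bond would run ahead of proton transfer and would leave some positive charge on C3. The forecaster thought that a secondary centre with a hexyl chain should stabilise this charge better than a primary one. The forecaster argued that the inductive pull of the ring oxygen would destabilise the same charge, and that this oxygen would be a poor donor. The forecaster judged that the oxygen would also make H5 somewhat more acidic, and that the new enol ether double bond would bring some benefit. These effects should roughly cancel, and the forecaster concluded that the barrier would be typical of a secondary acetate, perhaps a little above it.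

The forecaster expected C3-O1 to be stretched far beyond its normal length. The forecaster reasoned that charge on C3 would be disfavoured and that H5 would be somewhat activated, so that proton transfer should stay fairly close to the cleavage. The forecaster expected C5-H5 to be clearly elongated, with the hydrogen nearer to carbon than to O8.

The origin of both energies and geometries is OrbMol v2 (a neural network potential). The potential was fitted to ωB97M-V in def2-TZVPD. The electronic energies were corrected by a small network trained on similar steps at the potential's target DFT level. Here gas-phase electronic energy is meant, counted from the path's first minimum.

For the energetics of the step, the calculation yields an 11.8 kcal/mol reaction energy between the path's two minima, the products staying together as one complex. The step carries a barrier that comes to 56.1 kcal/mol. The blind guess of 46.0 kcal/mol for the barrier ended up 10.1 kcal/mol too low. The path began from one initial conformer.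

For the structure of the saddle point, bond orders are Wiberg's, taken from GFN2-xTB. Around C7 the calculation returns a C7-O8 bond order of 1.40 in the transition state beside an O1-C7 bond order of 1.50. Between C3 and C5 stands a C3-C5 bond order of 1.32. The new O8-H5 bond shows O8-H5 of length 1.33 Å in the transition state and an O8-H5 bond order of 0.34. The same pair of atoms has O8-H5 of length 0.98 Å at the end of the path.

At C3 the saddle point shows a C3-O1 bond order of 0.29 in the transition structure. The optimised structures have C3-O1 measuring 1.45 Å at the reactant end and a C3-O1 distance of 2.08 Å in the transition state. The forecast of 2.15 Å for C3-O1 lay 0.07 Å too long.

At C5 the saddle point shows a C5-H5 bond order of 0.48. The geometries have C5-H5 measuring 1.09 Å at the reactant end of the path and a C5-H5 distance of 1.28 Å at the saddle. The forecast of 1.28 Å for C5-H5 came out right to the printed digit. Electronic energies include no zero-point energy, while a hydrogen moves in this step.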